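Which groups sit on the reacting atoms can be read off the drawings before anything is computed. The 3,5-difluorophenyl member reacts as `Fc1cc(F)cc(/[CH:7]=[CH:1]\[CH2:5][O:4][C:9]#[N:8])c1>>Fc1cc(F)cc([C@@H:7]([N:8]=[C:9]=[O:4])[CH:1]=[CH2:5])c1`, and the isopropoxy member as `CC(C)O/[CH:7]=[CH:1]\[CH2:5][O:4][C:9]#[N:8]>>CC(C)O[C@@H:7]([CH:1]=[CH2:5])[N:8]=[C:9]=[O:4]`. In both, C9 is bonded to O4 and N8, O4 to C5, C5 to C1, and C1 to C7 by a double bond. N8-C7 forms and O4-C5 breaks; C5-C1 and O4-C9 rise to double bonds, C1-C7 drops to a single bond and N8-C9 drops from a triple to a double bond. What differs? The group on C7 alone: a 3,5-difluorophenyl ring in one member, an isopropoxy oxygen in the other. C7 is the atom that gains the bond to N8, so the change sits directly on a reacting atom.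

What should that do to the barrier? The forecaster reasoned that the bond to O4 would break ahead of the bond to N8. It reasoned that the allylic fragment would then carry partial positive charge and that C7 would stand at its electron-poor end. The forecaster thought that the isopropoxy oxygen would donate a lone pair straight into that charge. The forecaster judged that the two meta fluorines would leave the aryl ring only modest stabilization to give. It argued that the ring would also lose part of its conjugation with the alkene on the way to the transition state. The forecaster expected a clearly lower barrier for the isopropoxy member, and it also guessed how large the gap would be.

Energies are given in electronic energy at ωB97M-V/def2-TZVP//B3LYP-D3(BJ)/def2-SVP in the gas phase and a barrier is counted from the reactant at its lowest located minimum, unless something else is named. The blind forecast that the isopropoxy member would have the lower barrier holds: the barrier in electronic energy above the reactant at its lowest located minimum at ωB97M-V/def2-TZVP//B3LYP-D3(BJ)/def2-SVP in the gas phase for the isopropoxy member, 13.1 kcal/mol, is lower than that for the 3,5-difluorophenyl member, 19.7 kcal/mol. For the size of that gap, the blind forecast of 5.0 kcal/mol for the gap by which the isopropoxy member would lie below the other, both barriers taken in electronic energy above the reactant at its lowest located minimum at ωB97M-V/def2-TZVP//B3LYP-D3(BJ)/def2-SVP in the gas phase, came out 1.6 kcal/mol too small, which counts as a hit. How far apart do the two barriers stand, counted from one member to the other? In the calculation, the barrier in electronic energy above the reactant at its lowest located minimum at ωB97M-V/def2-TZVP//B3LYP-D3(BJ)/def2-SVP in the gas phase of the 3,5-difluorophenyl member lies 6.6 kcal/mol above that of the isopropoxy member.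

What has to be known next is what each transition state looks like. By bond order is meant the Wiberg bond order in the IAO basis, by charge the IAO charge, at B3LYP-D3(BJ)/def2-SVP. C7 carries the change, and the new bond at C7 is the thing to ask about. How long is N8-C7 in each optimised structure? N8-C7 at the transition state of the isopropoxy member, 2.71 Å, is longer than that bond at the transition state of the 3,5-difluorophenyl member, 2.52 Å. C5 lies two bonds from C7. What of the bond breaking there? The two members are about the same in the O4-C5 distance and the charge on C5, all at the transition state. Within each member, which bond has come further? O4-C5 is further along than N8-C7 at the transition state of the isopropoxy member, and at the transition state of the 3,5-difluorophenyl member, O4-C5 is further along than N8-C7. Where on the path do these saddle points stand? The transition state is early in both members.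

Next come the charges, beginning on the atom with the group. The charge on C7 at the transition state of the isopropoxy member, 0.19 e, is more positive than that at the transition state of the 3,5-difluorophenyl member, -0.01 e. For the nitrogen, the charge on N8 at the transition state of the isopropoxy member, -0.46 e, is more negative than that at the transition state of the 3,5-difluorophenyl member, -0.42 e, and for the oxygen, the charge on O4 at the transition state of the 3,5-difluorophenyl member, -0.38 e, is more positive than that at the transition state of the isopropoxy member, -0.41 e.

Where does the step end? The reaction energy in electronic energy between the reactant and the product, each at its lowest located minimum at ωB97M-V/def2-TZVP//B3LYP-D3(BJ)/def2-SVP in the gas phase for the isopropoxy member, -23.0 kcal/mol, is higher than that for the 3,5-difluorophenyl member, -25.5 kcal/mol.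

Does the barrier go along with the N8-C7 distance here?

In this pair the lower barrier in electronic energy above the reactant at its lowest located minimum at ωB97M-V/def2-TZVP//B3LYP-D3(BJ)/def2-SVP in the gas phase goes with the longer N8-C7 distance at the transition state.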